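Bonds to make and break, read off `C/[CH:4]=[CH:3]/[C:2](N)(O)[NH2:9]>>C[C@H:4]1[C@H:3]([NH2:9])[C@:2]1(N)O`: C2-C4 and N9-C3 to make, C2-N9 to break. In this step, as in every member of its class, a carbon-carbon bond forms, a carbon-nitrogen bond forms, a carbon-nitrogen bond breaks and a carbon-carbon double bond becomes a single bond; the members are steps that start from one molecule, all from two public data sets and recomputed here. Of a structure only the changing bonds, and which of them have an atom in common, decide on membership; 10 non-hydrogen atoms is the largest member's size.

The reactant is an open chain of four carbons. A methyl group is bonded to C4, C4 and C3 each carry one hydrogen and share the double bond, drawn trans, and C3 is bonded to C2. C2 has no hydrogen: it bears three groups on heteroatoms, the amino group of N9, a second amino group and a hydroxyl group. The label N9 marks the amino group that changes partner. Its nitrogen leaves C2 and is bonded to C3 in the product, the neighbouring carbon of the chain. C2 takes up a new bond to C4, and C3-C4 drops to a single bond. At the saddle point the reacting atoms form a ring of four atoms: C2, C4, C3 and N9. The product is a cyclopropane, with C2, C3 and C4 as its three-membered carbon ring. C2 now bears the amino and hydroxyl groups, C3 a hydrogen and the amino group of N9, and C4 a hydrogen and the methyl group, with each ring carbon drawn as a stereocentre.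

The geometries come from B3LYP-D3(BJ)/def2-SVP; the barriers, electronic energies in the gas phase, count from the minimum at the reactant end of the path. +4.1 kcal/mol: by so much this step's barrier moves from B3LYP-D3(BJ)/def2-SVP, 77.2 kcal/mol, to ωB97M-V/def2-TZVP, 81.3 kcal/mol. The 182 steps of its class computed alike show -1.7 kcal/mol in the median for that change, eight of ten between -3.8 kcal/mol and +2.4 kcal/mol: this step lies over the upper end of that span. The class moves by -1.7 kcal/mol in the median, by less than its allowance; on a single step the median may help or not; for a next step computed alike expect the barrier at ωB97M-V/def2-TZVP within 4.1 kcal/mol of its barrier at B3LYP-D3(BJ)/def2-SVP plus the class's median: of the steps counted, eight of ten or more bear that out. If nothing is added, this step's barrier at B3LYP-D3(BJ)/def2-SVP is 4.1 kcal/mol off the one at ωB97M-V/def2-TZVP; adding the median gives 75.5 kcal/mol and leaves 5.8 kcal/mol: outside the allowance; on this step the median added makes the miss larger, not smaller. This step is itself among the 182 steps counted.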